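The molecule holds a fluorophenyl ring, a pyrimidinone ring and a piperidine ring, joined in a line: `O=C(NCc1ccc(F)cc1)c1c(O)c(=O)[nH][c:1]([C@:4]2([CH3:10])[NH:2][CH2:3][CH2:5][CH2:7][CH2:6]2)[n:9]1`. Behind both energies and geometries stands a neural network potential named OrbMol v2. The fluorophenyl ring reaches the pyrimidinone through a methylene and an amide, whose carbonyl carbon sits on the ring carbon beside N9. The pyrimidinone also bears a hydroxy group, an oxo group and a ring nitrogen with its hydrogen. The piperidine hangs from the pyrimidinone by the bond C4-C1, and C1 lies between N9 and that ring nitrogen.

The atoms that move are C4, C6, C7, C5, C3 and N2, and the bond N2-C4 closes them into the piperidine. The step is a piperidine ring moving out of its chair. C4 is a quaternary centre: it carries methyl C10, the pyrimidinone through C1, and the ring atoms N2 and C6. N2 sits beside it and carries H2, while C3, C5, C7 and C6 are methylene groups.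

The drawing leaves several matters open. How do C10, C1 and H2 stand on the ring at the start? What shape does the ring reach at the far end of the step? Does the pyrimidinone stay still while the ring folds? Does the geometry at N2 change on the way? What is the barrier, and where does the end lie against the start?

In the chair, C10 on C4 is axial, C1 on C4 is equatorial and H2 on N2 is equatorial. The path starts from this chair, which need not be the lower one. The two minima are a chair and a twist-boat. The group joined through C4-C1 turns as well. The angle sum at N2 goes from about 335° in the chair to 344° at the saddle and to about 335° in the twist-boat. The potential was built to copy ωB97M-V with def2-TZVPD. The energies along this path come next. Barriers start from the starting minimum, in gas-phase electronic energy, unless noted. The step from the chair to the twist-boat passes over a barrier of 8.1 kcal/mol in electronic energy, with a barrier of 7.8 kcal/mol in free energy at 298 K, low modes treated after Grimme. The barrier rests on one starting conformer. The step ends 2.6 kcal/mol above its start in electronic energy, and in free energy at 298 K the end lies at 2.2 kcal/mol against the start. The twist-boat returns over a return barrier of 5.5 kcal/mol in electronic energy. Other ways out of this chair, and the other chair, were not computed.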